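The bonds to be made and broken can be read from the drawn step `C[B:9](C)[O:5][CH:6]=[CH2:4].CO[C@@H](C)[CH:2]=[O:8]>>CO[C@@H](C)[C@@H:2]([CH2:4][CH:6]=[O:5])[O:8][B:9](C)C`. C4-C2 forms, B9-O8 forms and O5-B9 breaks. The step drawn here, read from left to right, is an aldol addition of a boron enolate to an aldehyde over a ring of six in which boron passes from the enolate's oxygen to the aldehyde's. Partner A is `[CH2:4]=[CH:6][O:5][B:9](C)C`, which bears C4, O5, C6 and B9, and partner B is `CO[C@@H](C)[CH:2]=[O:8]`, which bears C2 and O8.

The atoms lying between these bonds change as well: C4-C6 drops to a single bond, C6-O5 rises to a double bond and O8-C2 drops to a single bond. Boron carries two methyl groups on both sides of the arrow. C4 is a methylene end, and the carbon next to C2 bears a methoxy group and a methyl group. Does boron let go of O5 as it takes up O8? And how does the new carbon-carbon link keep pace with that transfer? The drawing leaves both questions open.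

How long are the three bonds at the saddle point? The reacting atoms form a ring of six there, in a chair, and the optimised structure has 2.37 Å for C4-C2 and 1.61 Å for B9-O8 and 1.51 Å for O5-B9 at the transition state. For scale, the calculation also has a C4-C2 distance of 1.52 Å and a B9-O8 distance of 1.37 Å at the product end of the path, and an O5-B9 distance of 1.39 Å at the reactant end of the path.

Lengths of different atom pairs compare poorly, and bond orders offer a common measure. The charges are IAO charges and the bond orders are of Wiberg's kind, in the IAO basis, at B3LYP-D3(BJ)/def2-SVP. How far has each bond come? The calculation finds a bond order of 0.25 for C4-C2 at the transition state, a bond order of 0.64 for B9-O8 and a bond order of 0.80 for O5-B9. As shares of the whole change, C4-C2 stands at 25% of its change in bond order, B9-O8 stands at 51% of its change in bond order and O5-B9 stands at 29% of its change in bond order.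

Which of the three has moved furthest? At the transition state, C4-C2 is less advanced than B9-O8, and at the transition state, B9-O8 is further along than O5-B9. The remaining pair is settled too: O5-B9 and C4-C2 are about equally far along at the transition state.

Where between reactant and product does this structure lie? On average the three forming and breaking bonds stand at 35% of their change in bond order at the transition state, and the transition state is early.

Which partner gives electrons? Partner B has given up 0.15 e of charge at the transition state, and partner A has taken up 0.15 e of charge at the transition state. Which pairing of frontier orbitals lies closer? The gap from the HOMO of partner B to the LUMO of partner A at B3LYP-D3(BJ)/def2-SVP, 7.1 eV, is larger than the gap from the HOMO of partner A to the LUMO of partner B at B3LYP-D3(BJ)/def2-SVP, 5.9 eV.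

Now the energies. What follows is electronic energy at B3LYP-D3(BJ)/def2-TZVP on geometries from B3LYP-D3(BJ)/def2-SVP in the gas phase, with each barrier counted from the separated molecules, wherever nothing else is named. What does it cost to bend each partner into shape? The electronic distortion energy of partner A at B3LYP-D3(BJ)/def2-SVP in the gas phase, 33.0 kcal/mol, is larger than that of partner B, 6.2 kcal/mol. Against this cost stands an electronic interaction energy of -40.9 kcal/mol between the two distorted partners at the transition state at B3LYP-D3(BJ)/def2-SVP in the gas phase.

How high is the barrier? In the calculation the step has a 3.0 kcal/mol barrier at B3LYP-D3(BJ)/def2-TZVP//B3LYP-D3(BJ)/def2-SVP in the gas phase, in electronic energy, above the separated molecules.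

Where does the step end? It closes with a -25.1 kcal/mol reaction energy at B3LYP-D3(BJ)/def2-TZVP//B3LYP-D3(BJ)/def2-SVP in the gas phase, in electronic energy, between the separate, relaxed molecules of the two sides.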